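A forecaster who sees only the structures would begin with the drawn equation and the ring at its left end. The step is drawn as `COC(=O)c1ccc(-[c:8]2[n:2][s:3][c:7](=O)[o:9]2)cc1>>COC(=O)c1ccc([C:8]#[N+:2][S-:3])cc1.O=[C:7]=[O:9]`. The step drawn here, read from left to right, is a loss of carbon dioxide from a 1,3,4-oxathiazol-2-one to a nitrile sulfide. The reactant is `COC(=O)c1ccc(-[c:8]2[n:2][s:3][c:7](=O)[o:9]2)cc1`: a five-membered ring of C8, N2, S3, C7 and O9, with a carbonyl oxygen on C7 and, on C8, a benzene ring that carries a methyl ester group in the para position. The bonds C8-O9 and S3-C7 break, and no bond is drawn as forming. On the right of the arrow, C7 stands with O9 and its carbonyl oxygen as carbon dioxide. The other product keeps the chain of C8, N2 and S3: C8 is triply bonded to N2, N2 bears a positive formal charge and S3 a negative one. The benzene ring and its ester group stay on C8 and take no part in the drawn change.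

The forecaster reasoned that the height of the barrier would depend mainly on the cost of breaking two ring bonds. It argued that the delocalization of the heterocycle would be lost before the pi system of carbon dioxide was gained. The forecaster judged that the ester group would add only a small, remote stabilization of the nitrile sulfide. For the lengths at the saddle point, the forecaster assumed that S3-C7 was the weaker and longer of the two bonds in the reactant. It reasoned that sulfur could carry the developing charge, and that S3-C7 would stretch further on that account. The forecaster thought that C8-O9 had partial double-bond character through the ring conjugation, and that it would trail behind. The forecaster pictured carbon dioxide as partly formed and the nitrile sulfide as partly developed at the saddle point. It concluded that the transition state would be central.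

The energy comes first. Barriers are counted from the reactant at its lowest located minimum; unless something else is named they are given in electronic energy, in the gas phase, at ωB97M-V/def2-TZVP//B3LYP-D3(BJ)/def2-SVP. Continuum models give a first look at the surroundings of the molecule. Going from the gas phase to the SMD (solvation model based on density) continuum model of acetonitrile at B3LYP-D3(BJ)/def2-SVP, in electronic energy, lowers the barrier, counted from the reactant at its lowest located minimum, by 1.2 kcal/mol. Going from the gas phase to the SMD (solvation model based on density) continuum model of toluene at B3LYP-D3(BJ)/def2-SVP, in electronic energy, moves the barrier, counted from the reactant at its lowest located minimum, by 0.7 kcal/mol, which counts as about the same. The height of the climb itself comes next. The barrier in electronic energy above the reactant at its lowest located minimum in the gas phase, always with the saddle point and the minima on both sides as optimised at B3LYP-D3(BJ)/def2-SVP, comes to 34.1 kcal/mol at B3LYP-D3(BJ)/def2-SVP, 38.8 kcal/mol at M06-2X/6-311+G(d,p), 41.0 kcal/mol at M06-2X/def2-TZVP, 41.3 kcal/mol at PBE0-D3(BJ)/def2-TZVP and 42.1 kcal/mol at ωB97M-V/def2-TZVP. The blind forecast of 36.0 kcal/mol for the barrier in electronic energy above the reactant at its lowest located minimum at ωB97M-V/def2-TZVP//B3LYP-D3(BJ)/def2-SVP in the gas phase came out 6.1 kcal/mol too low. The step as a whole comes with a reaction energy in electronic energy between the separate, relaxed molecules of the two sides at ωB97M-V/def2-TZVP//B3LYP-D3(BJ)/def2-SVP in the gas phase that comes to 22.1 kcal/mol.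

The two ring bonds are the next question. On the oxygen side, the ring opens from a C8-O9 distance of 1.37 Å at the reactant end of the path to a C8-O9 distance of 2.04 Å at the transition state. The forecast of 1.90 Å for C8-O9 came out 0.14 Å too short, which counts as a hit. On the sulfur side, the same two points of the path carry an S3-C7 distance of 1.79 Å at the reactant end of the path and an S3-C7 distance of 2.21 Å at the transition state. The forecast of 2.40 Å for S3-C7 came out 0.19 Å too long.

What has happened to the bonding at that point? The charges are IAO charges and the bond orders are of Wiberg's kind, in the IAO basis, at B3LYP-D3(BJ)/def2-SVP. The optimised saddle point carries a bond order of 0.28 for C8-O9 at the transition state and a bond order of 0.51 for S3-C7. Inside the two departing fragments, the calculation has a bond order of 2.21 for C8-N2 and a bond order of 1.55 for C7-O9. Within the carbon dioxide unit, C7 has a charge of 0.37 e on C7 at the reactant end of the path and a charge of 0.52 e on C7 at the transition state. Its neighbour O9 has a charge of -0.29 e on O9 at the reactant end of the path and a charge of -0.43 e on O9 at the transition state.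

The motion across the saddle point is the next thing to read. The path runs in one stage, and the saddle point has a single imaginary frequency of 416i cm-1. C8-O9 makes up 58% of the stretching of the two breaking bonds in the imaginary mode, and S3-C7 makes up 42% of the stretching of the two breaking bonds in the imaginary mode.

The remaining question is where the saddle point stands between the two ends of the path. C8-O9 has covered 73% of the way to its product bond order at the transition state, and S3-C7 has covered 51% of the way to its product bond order. C8-O9 is further along than S3-C7 at the transition state. The forecaster's guess that S3-C7 would stretch further and C8-O9 would trail behind does not hold. The two breaking bonds have made 62% of their change in bond order on average at the transition state. The blind forecast that the transition state would be central does not hold: the saddle point is late.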